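Which bonds have to be made and which unmade in `C[N+:2](=[CH2:9])[N-:1]C(=O)C(F)(F)F.CN(C)C(=O)[C:8]#[CH:5]>>CN(C)C(=O)[C:8]1=[CH:5][N:1](C(=O)C(F)(F)F)[N:2](C)[CH2:9]1`? Two bonds form, C9-C8 and N1-C5. C9-N2 drops to a single bond, and C8-C5, drawn triple in `[CH:5]#[C:8]C(=O)N(C)C`, is drawn double in the product. That product, `CN(C)C(=O)[C:8]1=[CH:5][N:1](C(=O)C(F)(F)F)[N:2](C)[CH2:9]1`, carries a five-membered ring, with the trifluoroacetyl group on N1 and the dimethylamide group on C8. As drawn, from left to right, this step is a 1,3-dipolar cycloaddition of an azomethine imine to an alkyne.

What has to be known before any barrier for this step can be weighed? To begin with, where the structures come from. The saddle point and the minima on both sides were optimised at B3LYP-D3(BJ)/def2-SVP, and every other level here is a single point on those geometries. The level is B3LYP-D3(BJ)/def2-SVP in the gas phase, the energies are given in electronic energy and a barrier is counted from the separated molecules, unless something else is named. Two questions stay open. How far does the barrier shift when the structures stay put and the level is exchanged? And where does each level place the barrier itself?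

Take the shifts at the three single points in turn. For the first of them, set against B3LYP-D3(BJ)/def2-SVP, PBE0-D3(BJ)/def2-TZVP//B3LYP-D3(BJ)/def2-SVP raises the barrier, counted from the separated molecules, by 2.6 kcal/mol; both barriers are in electronic energy in the gas phase. The other two share one basis set, and the dispersion term appears in the name of the second alone. Take that pair in this order. Set against B3LYP-D3(BJ)/def2-SVP, B3LYP/6-31G(d)//B3LYP-D3(BJ)/def2-SVP raises the barrier, counted from the separated molecules, by 7.7 kcal/mol; both barriers are in electronic energy in the gas phase. Now its partner with the dispersion term: set against B3LYP-D3(BJ)/def2-SVP, B3LYP-D3(BJ)/6-31G(d)//B3LYP-D3(BJ)/def2-SVP moves the barrier, counted from the separated molecules, by 0.5 kcal/mol: the two values count as about the same; both barriers are in electronic energy in the gas phase.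

What, then, are the barriers themselves? The geometry's own level gives a barrier of 2.2 kcal/mol above the separated molecules, in electronic energy at B3LYP-D3(BJ)/def2-SVP in the gas phase. The first single point comes to a barrier of 4.8 kcal/mol above the separated molecules, in electronic energy at PBE0-D3(BJ)/def2-TZVP//B3LYP-D3(BJ)/def2-SVP in the gas phase. The next one gives a barrier of 9.9 kcal/mol above the separated molecules, in electronic energy at B3LYP/6-31G(d)//B3LYP-D3(BJ)/def2-SVP in the gas phase. Does the starting point of the count matter for the last one? Its partner with the dispersion term gives a barrier of 1.7 kcal/mol above the separated molecules, in electronic energy at B3LYP-D3(BJ)/6-31G(d)//B3LYP-D3(BJ)/def2-SVP in the gas phase, and the same saddle point also stands at a barrier of 12.3 kcal/mol above the complex of the two partners, in electronic energy at B3LYP-D3(BJ)/6-31G(d)//B3LYP-D3(BJ)/def2-SVP in the gas phase. The depth of the complex is no sharp number here: in a double-zeta basis close partners borrow each other's basis functions, and that lowers both the complex and the transition state by a few kcal/mol against the separated molecules.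

What lies between the two ends of the path? The geometry's own level gives a reaction energy of -63.3 kcal/mol between the separate, relaxed molecules of the two sides, in electronic energy at B3LYP-D3(BJ)/def2-SVP in the gas phase. The first single point has a reaction energy of -64.7 kcal/mol between the separate, relaxed molecules of the two sides, in electronic energy at PBE0-D3(BJ)/def2-TZVP//B3LYP-D3(BJ)/def2-SVP in the gas phase. The remaining pair stands at a reaction energy of -55.0 kcal/mol between the separate, relaxed molecules of the two sides, in electronic energy at B3LYP/6-31G(d)//B3LYP-D3(BJ)/def2-SVP in the gas phase and a reaction energy of -63.2 kcal/mol between the separate, relaxed molecules of the two sides, in electronic energy at B3LYP-D3(BJ)/6-31G(d)//B3LYP-D3(BJ)/def2-SVP in the gas phase. Outside that comparison, ωB97M-V/def2-TZVP, which benchmarks usually find more accurate, gives this step a barrier of 7.5 kcal/mol above the separated molecules and a reaction energy of -60.5 kcal/mol on the same geometries.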